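What has to be made and broken in `C1CC12C[O:6][CH2:9]2>>C1CC12C[O+:6]=[C-:9]2.[H][H]`?

The new bond is H9a-H9b, the bonds lost are C9-H9a and C9-H9b, and C9-O6 rises to a double bond. In this step a hydrogen-hydrogen bond forms, two carbon-hydrogen bonds break and a carbon-oxygen single bond becomes a double bond; the steps of its class, steps that start from one molecule, taken from two public data sets and computed anew, all share this pattern of bonds between the same elements. Of a structure only the changing bonds, and which of them have an atom in common, decide on membership; 8 non-hydrogen atoms is the largest member's size.

Take the reactant, `C1CC12C[O:6][CH2:9]2`, as drawn. It is a single neutral molecule built from two rings that share one carbon atom: a three-membered ring of carbons and a four-membered ring of three carbons and one oxygen. The oxygen atom there is O6, joined to two methylene carbons. One of these is C9, and its four single bonds run to O6, to the shared carbon, to H9a and to H9b. The two hydrogens that meet each other thus start on the same carbon, and O6 is the direct neighbour of that carbon. At the saddle point, C9, H9a and H9b form a ring of three atoms, and O6 lies outside it. The products are `[C-:9]1=[O+:6]CC12CC2` and `[H][H]`, the hydrogen molecule made of H9a and H9b. What is new in `[C-:9]1=[O+:6]CC12CC2` is the double bond between C9 and O6, with C9 now bearing a formal negative charge and O6 a formal positive charge.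

The two barriers are taken from the minimum at the reactant end of the path; one level serves throughout, B3LYP-D3(BJ)/def2-SVP, for geometries and harmonic frequencies too; free energies are for an ideal gas at 1 atm, 298.15 K; in this class one molecule passes through the saddle point. To reach a free energy of activation the electronic barrier is corrected for zero-point energy, for thermal enthalpy and, through minus the temperature times its change, for entropy. This step's barrier goes from 85.4 kcal/mol in electronic energy to 78.7 kcal/mol in free energy: by -6.7 kcal/mol. -0.4 kcal/mol is the entropy term by itself: translation and nearly all rotation of the single molecule carry through to the saddle point unchanged. 64 steps of the class are counted: their median correction is -6.5 kcal/mol, and four of five run from -7.2 kcal/mol to -6.1 kcal/mol; this step's correction lies inside that range. The rule to carry over: electronic barrier less 6.5 kcal/mol gives the barrier in free energy, within 0.7 kcal/mol for at least four in five counted steps. 85.4 kcal/mol less 6.5 kcal/mol leaves 78.9 kcal/mol; computed: 78.7 kcal/mol; the gap, 0.2 kcal/mol, lies inside the margin.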